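`COC(=O)[C:3]#[N+:8][N-:2]C.[CH2:5]=[O:9]`

Start with the ring of five atoms at the saddle point: C3, N8 and N2 from one partner, C5 and O9 from the other. The reaction as drawn: `COC(=O)[C:3]#[N+:8][N-:2]C.[CH2:5]=[O:9]>>COC(=O)[C:3]1=[N:8][N:2](C)[CH2:5][O:9]1`. As drawn, from left to right, this step is a 1,3-dipolar cycloaddition of a nitrile imine to a carbonyl group.

Left partner first, `C[N-:2][N+:8]#[C:3]C(=O)OC`, an open chain. Walking along it from the ester end: the methyl ester group hangs on C3, C3 is triple-bonded to N8, N8 is single-bonded to N2, and N2 carries a methyl group. The formal charges sit on the two nitrogens, plus on N8 and minus on N2. N8 carries no group at all; its only neighbours are C3 and N2. The right partner, `[CH2:5]=[O:9]`, is formaldehyde. C5 has two hydrogens and a double bond to O9, and O9 has C5 as its only neighbour.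

What stands at the reacting atoms, then: the carbonyl carbon of the ester group is attached directly to C3, a methyl group sits on N2, and C5 bears hydrogens only. N8 and O9 bear nothing beyond the atoms of the ring.

Now the bookkeeping of bonds. Two bonds form. C3-O9 is a new bond, joining the oxygen of formaldehyde to the carbon that bears the ester group. N2-C5 is the other new bond, joining the carbon of formaldehyde to the nitrogen that bears the methyl group. O9-C5 drops to a single bond. C3-N8, triple in the drawing of the left partner, is a double bond in the product. N2-N8 is drawn as a single bond on both sides. No bond breaks as drawn.

The product, `COC(=O)[C:3]1=[N:8][N:2](C)[CH2:5][O:9]1`, is one neutral molecule with no formal charges left on the nitrogens. It has a five-membered ring, and going round it the atoms run C3, N8, N2, C5, O9 and back to C3. The ester group stays on C3 and the methyl group stays on N2. C5 is now a methylene group between N2 and O9.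

Energies are electronic, at B3LYP-D3(BJ)/def2-SVP in the gas phase, counted from the complex of the two partners; how far a bond has come means the share made of its change in Wiberg bond order between the path's two ends. 9.4 kcal/mol up to the saddle point, -46.9 kcal/mol from end to end of the path. At the saddle point C3-O9 measures 2.14 Å (bond order 0.22) and N2-C5 measures 2.15 Å (bond order 0.31). On the mean the two forming bonds have come 26% of their way at the saddle point; the 54 steps of its class computed alike show a median of 26%, eight of ten between 25% and 29%: this step lies at that median. These steps split at their median reaction energy, -42.9 kcal/mol: the more downhill half has its saddle points at a median of 26%, the other half at 27%: within a point of each other: in this class the two halves do not part; this step is of the more downhill half. Beside two other classes computed alike, from the most downhill on, each with its median reaction energy and the median of how far the bonds have come at its saddle points: this step's class, 54 steps: -42.9 kcal/mol, 26%; a [2+2] cycloaddition of two ketenes to a cyclobutane-1,3-dione, 68 steps: -27.8 kcal/mol, 39%; a [2,3]-sigmatropic rearrangement of a propargylic sulfenate to an allenyl sulfoxide, 72 steps: +4.1 kcal/mol, 50%. Eight of ten or more of the steps of this step's class keep within 3 points of its median; allow for as much on a next step of the class. At the more reliable ωB97M-V/def2-TZVP the median reaction energy for the [2,3]-sigmatropic rearrangement of a propargylic sulfenate to an allenyl sulfoxide would be about -4 kcal/mol in place of +4.1 kcal/mol, so over half of the steps counted for it are downhill, not uphill.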